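`COC(=O)C[C:1](=[CH2:4])[CH2:3][O:9][C:8](OC)=[S:6]`

Look at S6-C4 and O9-C3 in `COC(=O)C[C:1](=[CH2:4])[CH2:3][O:9][C:8](OC)=[S:6]>>COC(=O)C[C:1]([CH2:4][S:6][C:8](OC)=[O:9])=[CH2:3]`: which of the two has to be made, and which has to be broken? The step drawn here, read from left to right, is a concerted [3,3] rearrangement of an O-allylic thiono compound to the S-allylic thiolo compound. S6-C4 forms and O9-C3 breaks. What does each reacting atom carry in the reactant? C1 is an alkene carbon: it holds a side chain, a methylene that ends in the methyl ester group, it has a double bond to the terminal methylene C4, and it has a single bond to C3. C3 is a methylene too, joined to O9. O9 links on to C8, and C8 carries a methoxy group and a double bond to S6. What is new in the product? C1-C4 drops to a single bond and C3-C1 rises to a double bond, so C3 is now the terminal methylene and C4 is a methylene between C1 and S6. C8-O9 rises to a double bond and S6-C8 drops to a single bond, so you now have a carbonyl carbon C8 that bears S6 and the methoxy group. Geometries from B3LYP-D3(BJ)/def2-SVP; on them electronic energies in the gas phase, barriers from the reactant at its lowest located minimum. The path computed for this step runs through the chair saddle point. This step's barrier reads 27.0 kcal/mol at B3LYP-D3(BJ)/def2-SVP and 32.4 kcal/mol at ωB97M-V/def2-TZVP, a move by +5.4 kcal/mol. Eight of ten of the 201 steps of its class computed alike show a move between +4.1 kcal/mol and +5.8 kcal/mol, with a median of +5.1 kcal/mol: this step lies inside that span. Take the barrier at B3LYP-D3(BJ)/def2-SVP of a next step computed alike and add the median of its class; the barrier at ωB97M-V/def2-TZVP should lie within 1.0 kcal/mol of that: the sum lay that near in eight of ten or more of the steps counted. Two distances for this step: 5.4 kcal/mol between its barriers at B3LYP-D3(BJ)/def2-SVP and at ωB97M-V/def2-TZVP as they stand, 0.3 kcal/mol once the median is added (32.1 kcal/mol): the latter is within the allowance. This step is not among the 201 steps counted.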